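I start with what is drawn. The reactant is `C[C:6](=O)[CH:3](N)[C:4](N)=[O:5]`. C3 carries an amino group and one hydrogen. On one side of C3 sits C6, the carbon of an acetyl group, with its methyl and its own carbonyl oxygen. On the other side sits C4, the carbon of a primary amide, with O5 double-bonded to it and an amino group beside it. The product is `C[C:6](=O)[O:5]/[C:4](N)=[CH:3]/N`.

Now the bonds. C6-O5 forms. C3-C6 breaks. C3-C4 rises to a double bond. C4-O5 drops to a single bond. So the acetyl group moves from carbon to oxygen. The reacting atoms C3, C4, O5 and C6 make a ring of four atoms at the transition state. I commit to that picture and go on.

What would one expect from the structures alone? The forecaster reasoned that the amino group on C4 pushes electron density onto O5, and that the acetyl carbon should be open to attack by it. It reasoned that O5 would begin to bond to C6 while the bond from C6 to C3 was still largely whole. The cleavage was expected to come afterwards, with the charge building on C3 expected to pass into the new double bond. The forecaster concluded that the path would run in two stages through one saddle, addition and then fragmentation. It reasoned that the saddle should lie where the carbon-carbon bond is going, so the transition state would be late. For the height, the forecaster argued that the four-membered arrangement should overlap poorly and that the cleavage would have no assistance, so the barrier would be high.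

Now I walk the path. I need two conventions. For the energies: unless something else is named, an energy here is an electronic energy at B3LYP-D3(BJ)/def2-SVP in the gas phase, and a barrier is counted from the minimum at the reactant end of the path. For the bonds: by bond order is meant the Wiberg bond order in the IAO basis, by charge the IAO charge.

I look at the two bonds to C6 a good way up the climb. The calculation gives this much: 24% into the stretch of the path in which the bonds change, the electronic energy at B3LYP-D3(BJ)/def2-SVP in the gas phase stands at 37.8 kcal/mol above the minimum at the reactant end of the path; C6-O5 is 2.06 Å long (bond order 0.16), C3-C6 is 1.86 Å long (0.71).

Where is the top? According to the calculation, the transition state comes at 46% of the stretch of the path in which the bonds change. On the position: the blind forecast that the transition state would be late does not hold: judged by how far the bond changes have come, the transition state is central.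

Which of the two bonds to C6 goes when? I take each in turn. By the calculation, C6-O5 reaches half of its change at 46% of the stretch of the path in which the bonds change. For the other bond, C3-C6 reaches half of its change at 40% of that stretch. On the sequence: the blind forecast that C6-O5 would change before C3-C6 along the path has the numbers leaning against it: they put C3-C6 ahead, though not by enough on every measure for a firm call. On the shape of the path: the forecast that the path would run in two stages does not hold: the path has a single stage.

How high is the top? The calculation gives a 55.7 kcal/mol barrier in electronic energy above the minimum at the reactant end of the path at B3LYP-D3(BJ)/def2-SVP in the gas phase. Beside it stands a 56.5 kcal/mol barrier in electronic energy above the minimum at the reactant end of the path at ωB97M-V/def2-TZVP//B3LYP-D3(BJ)/def2-SVP in the gas phase. On the height: the blind forecast of 43.0 kcal/mol for the barrier in electronic energy above the minimum at the reactant end of the path at B3LYP-D3(BJ)/def2-SVP in the gas phase came out 12.7 kcal/mol too low.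

One thing is left to look at. Where do C6, O5 and C3 stand at the product end, and what is the energy there? The calculation finds that 99% into the stretch of the path in which the bonds change, the electronic energy at B3LYP-D3(BJ)/def2-SVP in the gas phase stands at 32.8 kcal/mol above the minimum at the reactant end of the path; C6-O5 is 1.40 Å long (bond order 0.94), C3-C6 is 2.72 Å long (0.01).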